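Bonds to make and break, by label, starting from the drawn reaction: `COC(=O)[C:11]1=[CH:8][C@H:2]2[CH2:5][CH2:9][C@@H:3]1[C:6](C#N)=[C:1]2C#N>>COC(=O)[c:11]1[cH:8][cH:2][c:1](C#N)[c:6](C#N)[cH:3]1.[CH2:5]=[CH2:9]`. As drawn, from left to right, this step is a retro-Diels-Alder loss of an alkene from a bicyclooctadiene to an arene.

Left side: one molecule, a bicyclic diene in which the bridgehead carbons C2 and C3, each carrying one hydrogen, are linked by three bridges. The C5-C9 bridge is two methylene carbons. The C8-C11 bridge holds a double bond, with the methyl ester group on C11 and a hydrogen on C8. The C6-C1 bridge holds the second double bond, with a cyano group on C6 and another on C1.

Right side: two molecules. One is ethene, made of C5 and C9. The other is a benzene ring bearing the methyl ester group and two cyano groups, the cyano groups standing on the adjacent ring carbons C1 and C6.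

Two bonds break: C2-C5 and C3-C9. Each runs from a bridgehead to a methylene carbon. Nothing joins two atoms that were unbonded on the left. C9-C5 rises to a double bond. C2-C8, C2-C1, C11-C3 and C3-C6, drawn single on the left, gain double-bond character as ring bonds of the arene. C8-C11 and C6-C1, drawn double on the left, are ring bonds of the arene on the right.

Both reaction energies are taken between the separate, relaxed molecules of the two sides, the reactant side's energy being taken off the product side's; in this class one molecule becomes two; the geometries, the harmonic frequencies and the energies all come from one level, B3LYP-D3(BJ)/def2-SVP in the gas phase. This step has an electronic reaction energy of 5.0 kcal/mol; with zero-point energy it stands at 0.2 kcal/mol: a correction of -4.8 kcal/mol. Every vibration keeps some energy even at absolute zero, its zero-point energy; one molecule ends as two, so some vibrations have turned into free motion, and the product side holds less zero-point energy. Class aside, over 8,144 computed steps in which one molecule becomes two, none larger than 24 non-hydrogen atoms, -3.8 kcal/mol is the median correction, and from -5.0 kcal/mol to -2.4 kcal/mol lie four in five; for a step whose class is not counted, that gives: electronic reaction energy less 3.8 kcal/mol, margin 1.4 kcal/mol. The 149 steps counted for this class have their median correction at -4.4 kcal/mol, and four in five of the corrections lie between -4.9 kcal/mol and -3.6 kcal/mol; the step told here stands inside that range. The finer rule puts the reaction energy with zero-point energy of a further step of the class at its electronic reaction energy less 4.4 kcal/mol, margin 0.8 kcal/mol (how far that range reaches from its median); what the margin covers is the correction's spread, not the error of a reaction energy. Here the rule by the count of molecules yields 1.2 kcal/mol and the calculation 0.2 kcal/mol: a gap of 1.0 kcal/mol, inside that rule's margin of 1.4 kcal/mol. The class's rule on this step: 5.0 kcal/mol less 4.4 kcal/mol gives 0.6 kcal/mol, 0.4 kcal/mol from the computed 0.2 kcal/mol, inside the class's margin of 0.8 kcal/mol; the nearer estimate is the class's.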